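The forecaster thought of the acid on seeing this: `c1c(/[CH:11]=[N:10]/c2ccc(F)cc2)n(cc1)Nc1ccncc1.C1CC[N:3](/[CH:9]=[CH:4]/C)[C@@H]1[C:7]([OH:1])=O>>c1(ccncc1)Nn1cccc1[C@H:11]([C@@H:4](C)/[CH:9]=[N+:3]1/CCC[C@H]1[C:7]([O-:1])=O)[NH:10]c1ccc(cc1)F`.

As drawn, the step is an addition of a proline enamine to an imine.

I read the drawing before anything else. C11-C4 forms. N10-H1 forms. H1-O1 breaks. In the reactant H1 sits on O1. In the product it sits on N10. C9-C4 becomes a single bond. N3-C9 turns into a double bond. N10-C11 becomes single. The product carries a positive charge on N3 and a negative charge on O1. That much is plain from the structures.

Now the forecast. The forecaster pictured C4 attacking C11 while the acid delivered H1 to N10. The forecaster reasoned that charge separation would be costly in the gas phase. It argued that attack on the neutral imine would need the acid's help. It reasoned that protonation of N10 would make C11 more electrophilic. It judged that the anion left behind would stay close to the forming iminium nitrogen N3. It assumed a strong attraction between the acid and the imine. It assumed further attraction between the two large partners. It concluded that these attractions would pull the transition state beneath the intrinsic barrier. It guessed a figure for the barrier from that.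

Then the proton. The forecaster reasoned that N10 would grow more basic as C11 came under attack. It argued that the acid's oxygen would be a weaker base than N10. It expected H1 to be shared between O1 and N10. It expected the transfer to be unfinished at the saddle point. It guessed one length for H1-O1 and one for N10-H1.

I leave the forecast there and turn to the calculation. I need an energy now. Values are gas-phase electronic energy, counted from the isolated molecules. Both geometries and energies stem from a neural network potential, OrbMol v2.

I commit to the height first. The step has a 5.0 kcal/mol barrier. The blind guess of 4.0 kcal/mol for the barrier lay 1.0 kcal/mol too low. The barrier is that of a single initial conformer.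

Next, the energy of the whole step. The two sides differ by a -12.3 kcal/mol reaction energy, between the separated, relaxed molecules of both sides.

Now the carbon skeleton. The computation shows C11-C4 of length 2.20 Å at the transition state, and it has C11-C4 measuring 1.56 Å at the path's end.

I want bond orders as well. GFN2-xTB provided the Wiberg bond orders. For the new bond I note C11-C4 with a bond order of 0.31 in the transition state. The enamine side shows C9-C4 with a bond order of 1.42 and N3-C9 with a bond order of 1.39. The imine side shows N10-C11 with a bond order of 1.33. The acid side shows O1-C7 with a bond order of 1.42.

Now H1 itself. Its two bonds come out as N10-H1 with a bond order of 0.77 and H1-O1 with a bond order of 0.12.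

I go to the lengths, nitrogen side at the start. I set N10-H1 at 1.02 Å at the product end of the path beside N10-H1 at 1.06 Å at the saddle. The forecast of 1.40 Å for N10-H1 ended up 0.34 Å too long.

One bond remains. On the oxygen side I compare H1-O1 at 0.99 Å at the path's start with H1-O1 measuring 1.58 Å at the transition state. The guess of 1.15 Å for H1-O1 proved 0.43 Å too short. The potential imitates ωB97M-V/def2-TZVPD. The energy of the saddle point was lowered by three tenths of a kcal/mol, a shift fitted to DFT on related steps. Zero-point energy is left out of the electronic energies, and a hydrogen moves in this step.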